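`N#C[C:1]1(C#N)[CH2:7][N:8]1c1ccccc1`

The bonds we have to watch are C1-C7 and N8-C7, and here is the step on the board: `N#C[C:1]1(C#N)[CH2:7][N:8]1c1ccccc1>>N#C[C-:1](C#N)[N+:8](c1ccccc1)=[CH2:7]`. On the left we have a three-membered ring of C1, C7 and N8. C1 carries two cyano groups, C7 is a methylene, and N8 carries the phenyl ring. C1-C7 breaks and N8-C7 rises to a double bond. The nitrogen keeps its link to the carbon with the cyano groups, and on the right that carbon bears a formal negative charge while the nitrogen bears a formal positive charge. As drawn, from left to right, this step is a ring opening of an aziridine to an azomethine ylide.

Three questions now stand on the board. How high is the saddle point between these two structures? Where do the two sides lie relative to each other? And how far does each number differ when we change the level of theory and keep the structures as they are?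

The saddle point and the minima on both sides were optimised at B3LYP-D3(BJ)/def2-SVP, in the gas phase, and every other level we take up is a single point on those geometries. We need a convention for the energies: energies are given in electronic energy at B3LYP-D3(BJ)/def2-SVP in the gas phase, unless something else is named, and a barrier is counted from the reactant at its lowest located minimum. For the climb from the ring to the saddle point, the calculation gives a 24.3 kcal/mol barrier in electronic energy above the reactant at its lowest located minimum at B3LYP-D3(BJ)/def2-SVP in the gas phase. Between the ring and the open form we have a -1.6 kcal/mol reaction energy in electronic energy between the separate, relaxed molecules of the two sides at B3LYP-D3(BJ)/def2-SVP in the gas phase.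

Now we take the next level on our list. For the climb to the saddle point we now write down a 29.9 kcal/mol barrier in electronic energy above the reactant at its lowest located minimum at ωB97X-D/def2-SVP//B3LYP-D3(BJ)/def2-SVP in the gas phase. The two sides come out with a 5.4 kcal/mol reaction energy in electronic energy between the separate, relaxed molecules of the two sides at ωB97X-D/def2-SVP//B3LYP-D3(BJ)/def2-SVP in the gas phase. Let us note the shift on the board: set against B3LYP-D3(BJ)/def2-SVP, ωB97X-D/def2-SVP//B3LYP-D3(BJ)/def2-SVP raises the barrier, counted from the reactant at its lowest located minimum, by 5.6 kcal/mol, both in electronic energy in the gas phase.

One level remains on our list. The climb to the saddle point here comes to a 30.4 kcal/mol barrier in electronic energy above the reactant at its lowest located minimum at ωB97X-D/6-311+G(d,p)//B3LYP-D3(BJ)/def2-SVP in the gas phase. For the two sides we write a 5.1 kcal/mol reaction energy in electronic energy between the separate, relaxed molecules of the two sides at ωB97X-D/6-311+G(d,p)//B3LYP-D3(BJ)/def2-SVP in the gas phase. The shift goes on the board beside the other one: set against B3LYP-D3(BJ)/def2-SVP, ωB97X-D/6-311+G(d,p)//B3LYP-D3(BJ)/def2-SVP raises the barrier, counted from the reactant at its lowest located minimum, by 6.1 kcal/mol, both in electronic energy in the gas phase.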